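The forecaster could see the drawn step and the list of bonds that change, and it could see no number from the calculation, neither an energy nor a length. The step is `c1c([CH:1]=[O:4])c(ncc1)-c1ccccc1.C1[N:5]([C@@H](CC1)[C:2](=O)[OH:11])/[CH:6]=[CH:3]/C>>[N+:5]1(=[CH:6]/[C@@H:3]([C@H:1](c2cccnc2-c2ccccc2)[OH:4])C)/[C@@H](CCC1)[C:2]([O-:11])=O`. What happens here is an addition of a proline enamine to an aldehyde.

In the substrate, C1 is the aldehyde carbon and O4 its oxygen. In the propanal proline enamine, C3 bears the methyl group and is double-bonded to C6, C6 is bonded to the ring nitrogen N5, and H11 sits on O11 of the carboxylic acid, whose carbon is C2. In the product, C1-C3 is a new bond, O4 carries the former H11 as a hydroxyl group, N5 bears a formal positive charge in its double bond to C6, and O11 bears a formal negative charge. Two bonds form, C1-C3 and O4-H11, and one breaks, H11-O11. C6-C3 drops to a single bond, N5-C6 becomes a double bond and O4-C1 turns into a single bond.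

The forecaster pictured C3 adding to C1 and the acid delivering H11 to O4 in one concerted event. The forecaster reasoned that a charge-separated product in the gas phase should have nothing to stabilise it. It argued that H11 must therefore move far to prevent an unsupported alkoxide from forming. It expected H11 to sit closer to O4 than to O11 in the transition structure. The forecaster expected the C1-C3 bond to be long compared with a finished bond but short compared with uncatalysed additions. It reasoned that acid activation and charge separation should require substantial bonding. For the barrier, the forecaster reasoned that the contact holding the two partners together must be partly reorganised. It argued that electrostatic pairing between the iminium and carboxylate ends should help the transition state in return. The forecaster judged the two effects together and committed to a figure for the barrier.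

The neural network potential OrbMol v2 provided the geometries and energies. Values are gas-phase electronic energy, counted from the two partners' complex.

How high is the step? The calculation arrives at a barrier of 17.7 kcal/mol. The blind forecast of 13.0 kcal/mol for the barrier was 4.7 kcal/mol too low. Alongside it stands a reaction energy of 2.9 kcal/mol from one end of the path to the other. Only one starting arrangement and conformer of the partners was followed.

How far have the bonds changed at the saddle point? The Wiberg bond orders are those of GFN2-xTB. The enamine unit shows a bond order of 1.45 for N5-C6 at the transition state and a bond order of 1.33 for C6-C3. The two carbon-oxygen bonds in play show a bond order of 1.38 for O4-C1 and a bond order of 1.28 for O11-C2. The three bonds that form or break show a bond order of 0.45 for C1-C3, a bond order of 0.25 for O4-H11 and a bond order of 0.58 for H11-O11.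

In distance, the carbon-carbon contact gives C1-C3 of length 1.95 Å at the saddle. The guess of 2.00 Å for C1-C3 lay 0.05 Å too long. The finished bond has C1-C3 of length 1.57 Å at the end of the path.

For the proton, the acid's bond to H11 shows H11-O11 measuring 0.98 Å in the path's first minimum, and the new hydroxyl group shows O4-H11 of length 0.99 Å at the end of the path. Between these pictures, H11-O11 at the transition state, 1.08 Å, is shorter than O4-H11, 1.36 Å. The guess that H11 would sit closer to O4 than to O11 did not hold. The blind forecast of 1.20 Å for O4-H11 at the saddle proved 0.16 Å too short. The potential imitates ωB97M-V with def2-TZVPD. The energy of the saddle point was lowered by three tenths of a kcal/mol, to agree with DFT on steps of this kind. Zero-point energy is left out of the electronic energies, while a hydrogen moves in this step.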